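Which bonds, named by their atom labels, have to be made and broken in `c1ccc([C:5]#[N+:6][N-:8][C:7](c2ccco2)=[CH2:2])cc1>>c1ccc([C:5]2=[N:6][N:8]=[C:7](c3ccco3)[CH2:2]2)cc1`?

As drawn, from left to right, this step is a 1,5-electrocyclisation of an N-vinyl nitrile imine.

One bond is new on the product side: C5-C2, which joins the two ends of the reactant's chain. No pair of atoms bonded on the left stands apart on the right, so nothing is broken outright as drawn.

Which drawn bonds change their multiplicity between atoms that stay joined? C7-C2 is double in the reactant and drops to a single bond in the product. N8-C7 is single in the reactant and rises to a double bond. C5-N6 is drawn triple on the left and double on the right.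

What is the molecule on the left? It is an open chain of five reacting atoms, running C5, N6, N8, C7, C2. N6 carries a formal positive charge and N8 a formal negative charge, and the molecule as a whole is neutral.

What is the molecule on the right? It is a neutral five-membered ring with no formal charges, built from those five atoms. Its two nitrogens are neighbours, and each has a double bond to a ring carbon. C2 is the ring's methylene, lying between C5 and C7.

What sits at the reacting carbons? C5 carries a phenyl ring. C7 carries a furan ring, attached through the furan carbon next to its oxygen. C2 carries two hydrogens and no other group.

By reaction energy is meant the difference between the reactant and the product, each at its lowest located minimum; the energies are electronic, in the gas phase; both levels are run on one set of geometries, from B3LYP-D3(BJ)/def2-SVP. For this step the calculation gives a reaction energy of -39.4 kcal/mol at B3LYP/def2-SVP and of -41.3 kcal/mol at B3LYP-D3(BJ)/def2-SVP: a shift of -1.9 kcal/mol. Over 133 counted steps of this class, the median shift is -1.5 kcal/mol, with eight of ten between -2.1 kcal/mol and -0.7 kcal/mol; this step, one of those counted, lies inside that span. For a further step of this class, take 1.5 kcal/mol off the value at B3LYP/def2-SVP, and the result estimates that step's reaction energy at B3LYP-D3(BJ)/def2-SVP, give or take 0.8 kcal/mol (how far that span reaches from its median); the margin is on the shift between the two levels alone, not on how accurate either level is. Worked on this step, -39.4 kcal/mol less 1.5 kcal/mol makes -40.9 kcal/mol; the value computed at B3LYP-D3(BJ)/def2-SVP is -41.3 kcal/mol; the two values lie 0.4 kcal/mol apart, inside the margin. With the geometries unchanged, a better level, ωB97M-V/def2-TZVP, gives this step a reaction energy of -51.4 kcal/mol.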